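Look at the two structures with me, and begin where the forecaster began. The forecaster thought at once of an intramolecular shift in which the alkynyl carbon would travel from one carbon to another across the nitrogen between them. Here is the reactant, `C#[C:2][C:1](C)(C)[N:9]=[C:3]=O`, and here is the product, `C#[C:2][C:3](=O)[N:9]=[C:1](C)C`. What can you read off the drawings? C2 is the inner carbon of the ethynyl group. C1 is the carbon that bears the two methyl groups. N9 joins C1 to C3, the carbon of the isocyanate group. C1-C2 breaks and C3-C2 forms. C1-N9 rises to a double bond, and C3-N9 drops to a single bond. The oxygen on C3 stays where it is. The reacting atoms C1, N9, C3 and C2 make up a ring of four atoms at the saddle point.

How did the reasoning go from there? The forecaster reasoned that an alkynyl group should migrate comparatively well, because its linear carbon could keep a partial bond to both ends while its out-of-plane electrons stayed untouched. It thought that a shift through so tight a ring would still cost a good deal of energy. The forecaster argued that the two methyl groups would stabilise the developing imine, and that the isocyanate carbon would accept the newcomer willingly. The barrier was expected to be kept from climbing further by these two helps.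

And the geometry? The forecaster pictured both bonds to the migrating carbon as stretched to the same length at the saddle point. It reasoned that the four-centre layout would look alike from both ends, so that the transition state should be central.

Now to the calculation, geometry first. Which distance do you ask about when a group migrates? Start with the bond that lets go. In the optimised reactant you find C1-C2 at 1.48 Å at the reactant end of the path. At the saddle point the same contact appears as C1-C2 at 1.93 Å at the transition state. The forecast of 2.05 Å for C1-C2 was 0.12 Å too long, which counts as a hit.

Next comes the new contact to the isocyanate carbon. The saddle point has C3-C2 at 1.71 Å, and the finished bond is C3-C2 at 1.46 Å at the product end of the path. On that distance, the blind forecast of 2.05 Å for C3-C2 at the transition state was 0.34 Å too long.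

Lengths are one way of looking at a bond; how far has the bonding itself moved? A word on terms before you read on: by bond order is meant the Wiberg bond order in the IAO basis, by charge the IAO charge, at B3LYP-D3(BJ)/def2-SVP. The computed structure carries a bond order of 0.64 for C3-C2 at the transition state and a bond order of 0.41 for C1-C2. The two bonds to nitrogen show a bond order of 1.12 for C1-N9 and a bond order of 1.48 for C3-N9. Averaged over the pair at C2, the two forming and breaking bonds have made 61% of their change in bond order on average. Where on the path does that put the saddle point? The blind forecast that the transition state would be central does not hold: the transition state is late.

You can also follow the charges on the carbon that gives up its substituent. It begins as C1 with a charge of 0.16 e at the reactant end of the path, and the saddle point has C1 with a charge of 0.36 e at the transition state.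

That leaves the energy. The convention comes before the number: what follows is electronic energy at ωB97M-V/def2-TZVP on geometries from B3LYP-D3(BJ)/def2-SVP in the gas phase wherever nothing else is named, with each barrier counted from the minimum at the reactant end of the path. As for the shape of the profile, the path has a single stage. Between its two ends the calculation finds a reaction energy in electronic energy between the minima at the two ends of the path at ωB97M-V/def2-TZVP//B3LYP-D3(BJ)/def2-SVP in the gas phase that comes to 11.1 kcal/mol. How high is the climb to the four-membered ring? The migration has a barrier in electronic energy above the minimum at the reactant end of the path at ωB97M-V/def2-TZVP//B3LYP-D3(BJ)/def2-SVP in the gas phase that comes to 70.6 kcal/mol. Set against this number, the blind forecast of 38.0 kcal/mol for the barrier in electronic energy above the minimum at the reactant end of the path at ωB97M-V/def2-TZVP//B3LYP-D3(BJ)/def2-SVP in the gas phase was 32.6 kcal/mol too low.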